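A: The one bond that has to break in `N#C[C@@H:5]1[C:7](=O)[CH:1]=[C:2]1c1ccc(C(F)(F)F)cc1>>N#C/[CH:5]=[C:2](/c1ccc(C(F)(F)F)cc1)[CH:1]=[C:7]=O` is C7-C5, and no bond forms between atoms that were apart.

B: What are those two atoms in the reactant?

A: The reactant, `N#C[C@@H:5]1[C:7](=O)[CH:1]=[C:2]1c1ccc(C(F)(F)F)cc1`, is a cyclobutenone, a four-membered ring of carbons. C7 is the carbonyl carbon. C5 carries the cyano group and one hydrogen, and it is the stereocentre of the molecule. C1 carries a hydrogen and is doubly bonded to C2, and C2 carries a phenyl ring with a trifluoromethyl group in the para position.

B: Cutting C7-C5 leaves an open valence on each of those two carbons. Where do the electrons go?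

A: Draw the arrows. The pair of C7-C5 goes into C2-C5, which rises to a double bond. The second pair of C1-C2 goes into C7-C1, which rises to a double bond, and C1-C2 drops to a single bond.

B: Does any hydrogen shift?

A: None does: the hydrogens on C1 and C5 stay where they are.

B: What does that leave at C7?

A: C7 keeps its oxygen and has double bonds on both sides, to the oxygen and to C1. That is a ketene, `N#C/[CH:5]=[C:2](\[CH:1]=[C:7]=O)c1ccc(C(F)(F)F)cc1`, and the aryl ring is still on C2.

B: And the stereocentre at C5?

A: It is gone. C5 is an alkene carbon in the product. As drawn, the cyano group stands cis to C1 across C2-C5.

B: How high is the pass between the ring and the open chain?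

A: No structure was relaxed in a solvent: each number there rests on single points at the gas-phase geometries and is set against the gas phase; energies are electronic, at B3LYP-D3(BJ)/def2-SVP, the barrier counted from the minimum at the reactant end of the path; 0.5 kcal/mol or less counts as about the same. The calculation assigns this ring opening a barrier of 21.2 kcal/mol in the gas phase.

B: The bonds of the aryl ring stay as drawn on both sides of the arrow.

A: In the conductor-like model acetonitrile lowers the barrier by 0.1 kcal/mol and toluene leaves it unchanged to the tenth of a kcal/mol: both count as about the same as in the gas phase.

B: The triple bond of the cyano group stays as drawn too.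

A: In SMD acetonitrile raises the barrier by 0.3 kcal/mol and toluene raises it by 0.4 kcal/mol: both count as about the same as in the gas phase.

B: For each solvent the two continuum models, the conductor-like one and SMD, give barriers within 0.5 kcal/mol of each other.

A: By charge is meant the IAO charge.

B: As drawn, the labelled atoms are the ring carbons C1, C2, C5 and C7, where C7-C5 breaks, C7-C1 and C2-C5 rise to double bonds and C1-C2 drops to a single bond.

A: Signs aside, the labelled atoms bear 0.21 e more charge at the transition state than at the reactant end of the path.

B: Take 100 steps computed alike whose labelled atoms bear over 0.10 e more charge, signs aside, at the transition state: acetonitrile in the conductor-like model lowers the barrier in 62 of them, leaves it about the same in 21 and raises it in 17; this step is among the 21 with about the same barrier; in SMD acetonitrile leaves this step's barrier about the same.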